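`F[C:2]1=[CH:8][CH:1]=[CH:6][C@H:3]1[SiH3:5]`

Start with what the drawing gives. The silyl group sits on C3, the saturated ring carbon, and the fluorine sits on C2, right next to it. The other neighbour of C3 is C6, which carries only hydrogen. The reaction as drawn: `F[C:2]1=[CH:8][CH:1]=[CH:6][C@H:3]1[SiH3:5]>>F[C:2]1=[CH:3][C@H:6]([SiH3:5])[CH:1]=[CH:8]1`. Si5-C3 breaks and Si5-C6 forms. C3-C2 and C1-C8 rise to double bonds, while C6-C1 and C8-C2 drop to single bonds. The step drawn here, read from left to right, is a [1,5]-sigmatropic shift of a silyl group around a cyclopentadiene ring.

The forecaster reasoned that a silyl group should migrate easily because silicon would offer a large and diffuse valence orbital reaching both ring carbons at once. The long and polarizable silicon-carbon bond should help as well. Some negative charge should build on the ring, and some positive charge should sit on silicon. The pull of the fluorine should ease that ring charge, while its lone pairs should work against it. The forecaster expected the net effect on the barrier to be small. The two ends of the step should differ little, since fluorine would stand on a vinylic carbon in both. Fluorine on an internal diene carbon should gain slightly better lone-pair contact with the pi system and should stand clear of the silyl group. The product was expected to be marginally the more stable side.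

Now the numbers, with one convention for the notes: energies are given in electronic energy at ωB97M-V/def2-TZVP//B3LYP-D3(BJ)/def2-SVP in the gas phase, unless something else is named, and a barrier is counted from the reactant at its lowest located minimum. The saddle point lies at a 13.6 kcal/mol barrier in electronic energy above the reactant at its lowest located minimum at ωB97M-V/def2-TZVP//B3LYP-D3(BJ)/def2-SVP in the gas phase. The blind forecast of 15.0 kcal/mol for the barrier in electronic energy above the reactant at its lowest located minimum at ωB97M-V/def2-TZVP//B3LYP-D3(BJ)/def2-SVP in the gas phase lies 1.4 kcal/mol over the calculated value and counts as a hit.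

Next, the kind of energy. Zero-point energy brings a 13.3 kcal/mol barrier in electronic energy with zero-point energy above the reactant at its lowest located minimum at ωB97M-V/def2-TZVP//B3LYP-D3(BJ)/def2-SVP in the gas phase. As enthalpy, the same saddle point stands at a 12.8 kcal/mol barrier in enthalpy above the reactant at its lowest located minimum at ωB97M-V/def2-TZVP//B3LYP-D3(BJ)/def2-SVP in the gas phase. The free energy of activation is the free-energy difference between the saddle point and the reactant, the quantity that governs the rate of the step. The harmonic treatment gives a 14.1 kcal/mol barrier in free energy (harmonic, 1 atm) above the reactant at its lowest located minimum at ωB97M-V/def2-TZVP//B3LYP-D3(BJ)/def2-SVP in the gas phase. A different treatment of the low modes gives a 14.0 kcal/mol barrier in free energy (low modes after Grimme, 1 atm) above the reactant at its lowest located minimum at ωB97M-V/def2-TZVP//B3LYP-D3(BJ)/def2-SVP in the gas phase. Moving the standard state brings a 14.1 kcal/mol barrier in free energy (harmonic, 1 M) above the reactant at its lowest located minimum at ωB97M-V/def2-TZVP//B3LYP-D3(BJ)/def2-SVP in the gas phase. The same move on the low-mode number brings a 14.0 kcal/mol barrier in free energy (low modes after Grimme, 1 M) above the reactant at its lowest located minimum at ωB97M-V/def2-TZVP//B3LYP-D3(BJ)/def2-SVP in the gas phase.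

Now the level of theory. With the saddle point and the minima on both sides kept as optimised at B3LYP-D3(BJ)/def2-SVP, the barrier in electronic energy above the reactant at its lowest located minimum in the gas phase comes to 15.1 kcal/mol at B3LYP-D3(BJ)/def2-SVP, 13.2 kcal/mol at M06-2X/6-31G(d), 12.6 kcal/mol at M06-2X/def2-TZVP, 15.0 kcal/mol at ωB97X-D/def2-SVP and 13.6 kcal/mol at ωB97M-V/def2-TZVP. Shift by shift, in electronic energy in the gas phase, the change from B3LYP-D3(BJ)/def2-SVP to M06-2X/6-31G(d)//B3LYP-D3(BJ)/def2-SVP lowers the barrier, counted from the reactant at its lowest located minimum, by 1.8 kcal/mol. Next, in electronic energy in the gas phase, the change from B3LYP-D3(BJ)/def2-SVP to M06-2X/def2-TZVP//B3LYP-D3(BJ)/def2-SVP lowers the barrier, counted from the reactant at its lowest located minimum, by 2.4 kcal/mol. Then, in electronic energy in the gas phase, the change from B3LYP-D3(BJ)/def2-SVP to ωB97X-D/def2-SVP//B3LYP-D3(BJ)/def2-SVP moves the barrier, counted from the reactant at its lowest located minimum, by 0.0 kcal/mol, which counts as about the same.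

Solvent comes last. Going from the gas phase to a conductor-like polarizable continuum model of acetonitrile at B3LYP-D3(BJ)/def2-SVP, in electronic energy, moves the barrier, counted from the reactant at its lowest located minimum, by 0.4 kcal/mol, which counts as about the same. Then, going from the gas phase to the SMD (solvation model based on density) continuum model of acetonitrile at B3LYP-D3(BJ)/def2-SVP, in electronic energy, moves the barrier, counted from the reactant at its lowest located minimum, by 0.4 kcal/mol, which counts as about the same. Also, going from the gas phase to a conductor-like polarizable continuum model of toluene at B3LYP-D3(BJ)/def2-SVP, in electronic energy, moves the barrier, counted from the reactant at its lowest located minimum, by 0.2 kcal/mol, which counts as about the same. Finally, going from the gas phase to the SMD (solvation model based on density) continuum model of toluene at B3LYP-D3(BJ)/def2-SVP, in electronic energy, moves the barrier, counted from the reactant at its lowest located minimum, by 0.1 kcal/mol, which counts as about the same.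

Where does the step lead? The path has a reaction energy of -1.1 kcal/mol in electronic energy between the minima at the two ends of the path at ωB97M-V/def2-TZVP//B3LYP-D3(BJ)/def2-SVP in the gas phase. It also has a reaction energy of -1.0 kcal/mol in electronic energy between the minima at the two ends of the path at B3LYP-D3(BJ)/def2-SVP in the gas phase. The step shows a reaction energy of -1.1 kcal/mol in electronic energy between the separate, relaxed molecules of the two sides at ωB97M-V/def2-TZVP//B3LYP-D3(BJ)/def2-SVP in the gas phase. The blind forecast of -0.5 kcal/mol for the reaction energy in electronic energy between the separate, relaxed molecules of the two sides at ωB97M-V/def2-TZVP//B3LYP-D3(BJ)/def2-SVP in the gas phase lies 0.6 kcal/mol over the calculated value and counts as a hit.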